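Notes to self on a one-step shift, forecast against calculation. What the forecaster could see: the two drawn structures, the list of bonds that change, the level and the medium. What it could not see: any number of the calculation. The reactant is `[H]/N=[CH:7]/[CH2:1]/[N:2]=[CH:8]\C` and the product is `[H]/N=[CH:7]/[N+:2](=[CH:8]/C)[CH2-:1]`.

Reading the drawings is quick. In the reactant C7 is the imine carbon that carries the unsubstituted imine nitrogen, and it is joined to the methylene carbon C1. C1 is in turn joined to N2, which is double-bonded to C8, the carbon with the methyl group. In the product C7 sits on N2. The bond C7-N2 forms and the bond C1-C7 breaks. N2 is drawn with a positive formal charge and C1 with a negative one, and C1 stays attached to N2 throughout. Nothing else changes its connectivity.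

Now the forecast. The forecaster pictured C7 bridged between its old and its new partner in a triangular arrangement with C1 and N2. It reasoned that turning a neutral molecule into a charge-separated one without any surrounding medium should cost a lot of energy. It argued that the migrating carbon would have no filled orbital well placed to bind both partners at once. It thought that the lone pair on N2 would have to swing toward C7 while the old bond loosens. The bridged arrangement should therefore be poorly bonded, and the barrier was expected to be high. The forecaster inferred that a step so costly in energy should have a transition state that looks like the product. The old bond was expected to be well stretched there, and the new bond was expected to be fairly advanced. C7 should then lie closer to N2 than to C1.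

On to the calculated saddle point, geometry to begin with. The optimised structure has C7-N2 at 1.51 Å at the transition state. The forecast of 1.80 Å for C7-N2 came out 0.29 Å too long. The other side of the triangle shows C1-C7 at 1.77 Å. For this distance, the forecast of 2.05 Å for C1-C7 came out 0.28 Å too long. For reference, the ends of the path have C1-C7 at 1.51 Å at the reactant end of the path and C7-N2 at 1.44 Å at the product end of the path. The vibrational analysis returns a single imaginary frequency of 507i cm-1, and within that mode C1-C7 makes up 81% of the stretching of the two forming and breaking bonds in the imaginary mode.

Next question: how far has each bond come? A convention is needed here: by bond order is meant the Wiberg bond order in the IAO basis, by charge the IAO charge, at B3LYP-D3(BJ)/def2-SVP. The saddle point carries C7-N2 with a bond order of 0.76 at the transition state and C1-C7 with a bond order of 0.57. As fractions of the whole change, C7-N2 stands at 77% of its change in bond order, and C1-C7 stands at 44% of its change in bond order. On average the two forming and breaking bonds stand at 61% of their change in bond order. Position on the path: the blind forecast that the transition state would be late holds: this is a late transition state.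

The charges on the three atoms of the triangle, each next to its starting value. C1 goes from -0.16 e on C1 at the reactant end of the path to -0.26 e on C1 at the transition state. N2 goes from -0.28 e on N2 at the reactant end of the path to -0.08 e on N2 at the transition state. C7 goes from 0.06 e on C7 at the reactant end of the path to 0.13 e on C7 at the transition state.

What remains is the energy. Convention for my own later reading: energies are given in electronic energy at M06-2X/def2-TZVP//B3LYP-D3(BJ)/def2-SVP in the gas phase, unless something else is named, and a barrier is counted from the minimum at the reactant end of the path. The product end is reached with a 31.9 kcal/mol reaction energy in electronic energy between the minima at the two ends of the path at M06-2X/def2-TZVP//B3LYP-D3(BJ)/def2-SVP in the gas phase. The climb to the saddle point comes out as a barrier in electronic energy above the minimum at the reactant end of the path at M06-2X/def2-TZVP//B3LYP-D3(BJ)/def2-SVP in the gas phase that comes to 60.4 kcal/mol. The blind forecast of 55.0 kcal/mol for the barrier in electronic energy above the minimum at the reactant end of the path at M06-2X/def2-TZVP//B3LYP-D3(BJ)/def2-SVP in the gas phase came out 5.4 kcal/mol too low.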